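Take the bonds to be made and broken in `CC(=O)c1ccc([N:9]([SiH3:3])[C:8](C)=[O:7])cc1>>CC(=O)c1ccc(/[N:9]=[C:8](\C)[O:7][SiH3:3])cc1`: Si3-O7 forms and Si3-N9 breaks. The step drawn here, read from left to right, is a 1,3-shift of a silyl group from nitrogen to oxygen. What is the reactant? It is an amide whose nitrogen, N9, carries three groups: the silyl group through Si3, the carbonyl carbon C8 and a benzene ring. C8 carries a methyl group and has a double bond to O7, and a single bond joins it to N9. Si3 carries three hydrogens besides its bond to N9, and you will find those three hydrogens on it at both ends of the arrow.

What about the ring? It is a six-membered benzene ring, and opposite N9 it carries an acetyl group, so the molecule holds a second carbonyl group beside the amide's own. Is that group part of the change? Its atoms carry no labels, and its bonds stand the same on both sides of the arrow. The same goes for the bonds of the ring, the methyl group on C8 and the bond from N9 to the ring.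

And what is new in the product? Si3 now stands on O7, and O7 bears C8 as well. C8-O7 drops to a single bond and N9-C8 rises to a double bond. N9 now bears the ring and C8 alone, while C8 bears the methyl group, N9 and O7. Reactant and product are neutral isomers, one molecule on each side of the arrow.

Gas phase, electronic energies, barriers from the reactant at its lowest located minimum; the geometries come from B3LYP-D3(BJ)/def2-SVP. The barrier of this step: 11.6 kcal/mol at B3LYP-D3(BJ)/def2-SVP; 10.3 kcal/mol at ωB97M-V/def2-TZVP; the move, -1.3 kcal/mol. The class's own record, 92 steps computed alike: a median move of -2.1 kcal/mol, eight of ten from -3.6 kcal/mol to -1.5 kcal/mol: this step lies over the upper end of that span. In eight of ten or more of these steps the class's median, added to the barrier at B3LYP-D3(BJ)/def2-SVP, gave the barrier at ωB97M-V/def2-TZVP to within 1.5 kcal/mol: on a next step of the class computed alike allow for that much. This step's own sum, 9.5 kcal/mol, misses its barrier at ωB97M-V/def2-TZVP by 0.8 kcal/mol: within the allowance; the allowance is the longer of the span's two sides, so a step beyond the span's nearer end can still lie within the allowance; with nothing added the two barriers lie 1.3 kcal/mol apart; this step is itself among the 92 steps counted.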